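Start with what sits on the reacting atoms in `CC[C:6]#[N+:3][CH2-:7].C[C:4](C)=[CH:8]C(F)F>>CC[C:6]1=[N:3][CH2:7][C:4](C)(C)[C@H:8]1C(F)F`. On the left, C6 carries an ethyl group and a triple bond to N3, N3 bears the formal plus charge, and C7 beside it is a methylene end with the formal minus charge. In the alkene, C4 carries two methyl groups, and C8 carries one hydrogen and a difluoromethyl group. On the right, C6 is joined to C8, C7 is joined to C4, and a five-membered ring stands there, made of C6, N3, C7, C4 and C8. So two bonds must form, C6-C8 and C7-C4, the alkene bond C8-C4 drops to a single bond, and the triple bond C6-N3 drops to a double bond.

The step drawn here, read from left to right, is a 1,3-dipolar cycloaddition of a nitrile ylide to an alkene.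

The saddle point and the minima on both sides were optimised at B3LYP-D3(BJ)/def2-SVP, and every other level in this account is a single point on those geometries. A synthetic chemist reading such a result has plain questions. How high is the barrier at the level of the geometries? How far does the number differ at the other levels? And what does it come to when the count starts from the complex of the two partners?

For all that comes next, unless the sentence names something else, read every energy as electronic energy at B3LYP-D3(BJ)/def2-SVP in the gas phase and every barrier as measured from the separated molecules.

Take the shifts ahead of the barriers themselves. The first other level swaps the functional and keeps the basis set. Going from B3LYP-D3(BJ)/def2-SVP to PBE0-D3(BJ)/def2-SVP//B3LYP-D3(BJ)/def2-SVP, in electronic energy in the gas phase, moves the barrier, counted from the separated molecules, by 0.6 kcal/mol: the two values count as about the same. The second other level swaps both the functional and the basis set. Going from B3LYP-D3(BJ)/def2-SVP to ωB97X-D/6-311+G(d,p)//B3LYP-D3(BJ)/def2-SVP, in electronic energy in the gas phase, raises the barrier, counted from the separated molecules, by 4.4 kcal/mol.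

Now the barriers, level by level, beginning where the geometries were found. The step shows a 0.6 kcal/mol barrier in electronic energy above the separated molecules at B3LYP-D3(BJ)/def2-SVP in the gas phase. It has a second starting point as well, and from there the calculation finds a 9.1 kcal/mol barrier in electronic energy above the complex of the two partners at B3LYP-D3(BJ)/def2-SVP in the gas phase. Counted from the complex of the two partners the barrier in electronic energy at B3LYP-D3(BJ)/def2-SVP in the gas phase is 8.5 kcal/mol higher than counted from the separated molecules. One caution: in a basis of this size each partner borrows the other's basis functions once the two are close, which lowers the complex and the transition state by a few kcal/mol against the separated molecules (basis-set superposition).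

Next in line is the level that keeps the basis set. The step there shows a 0.0 kcal/mol barrier in electronic energy above the separated molecules at PBE0-D3(BJ)/def2-SVP//B3LYP-D3(BJ)/def2-SVP in the gas phase. From the second starting point it shows a 7.5 kcal/mol barrier in electronic energy above the complex of the two partners at PBE0-D3(BJ)/def2-SVP//B3LYP-D3(BJ)/def2-SVP in the gas phase.

The last barrier in the series is a 5.0 kcal/mol barrier in electronic energy above the separated molecules at ωB97X-D/6-311+G(d,p)//B3LYP-D3(BJ)/def2-SVP in the gas phase.

Now the reaction energies, for the whole step from left to right. The series opens with a -72.4 kcal/mol reaction energy in electronic energy between the separate, relaxed molecules of the two sides at B3LYP-D3(BJ)/def2-SVP in the gas phase. Next comes a -82.4 kcal/mol reaction energy in electronic energy between the separate, relaxed molecules of the two sides at PBE0-D3(BJ)/def2-SVP//B3LYP-D3(BJ)/def2-SVP in the gas phase. The series closes with a -78.4 kcal/mol reaction energy in electronic energy between the separate, relaxed molecules of the two sides at ωB97X-D/6-311+G(d,p)//B3LYP-D3(BJ)/def2-SVP in the gas phase.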